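The question is how high the barrier of the step `CO[C@@H:8]1[C:6](=O)[CH:3]=[C:9]1C(C)=O>>CO/[CH:8]=[C:9](\C(C)=O)[CH:3]=[C:6]=O` stands and what its transition state looks like.

The forecaster could see the structures, the bonds that change, the level and the medium, and it could see no number of the calculation. The reactant is a four-membered ring of carbon atoms. In the drawing, C8 bears a methoxy group and a hydrogen, C6 is the ring carbonyl carbon, C3 bears a hydrogen and C9 bears an acetyl group. C3 and C9 share the ring double bond, and a single bond joins C6 to C8. In the product C6-C8 breaks, C9-C8 rises to a double bond, C6-C3 rises to a double bond and C3-C9 drops to a single bond. C6 keeps its oxygen, so the product carries a ketene at C3 and C6. The acetyl group stays on C9. The step drawn here, read from left to right, is an electrocyclic ring opening of a cyclobutenone to a vinylketene.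

The forecaster reasoned that the step would run as one concerted event. The forecaster argued that the ether oxygen on C8 should lower the barrier relative to the unsubstituted parent ring. The forecaster thought that the acetyl group on C9 should help delocalize charge in the transition state. The forecaster pictured C6-C8 at the transition state as stretched well past a single bond and still short of broken. It reasoned that the ring double bond should have migrated only in part at that point. The forecaster concluded that the transition state should be central since the breaking bond and the turning of the substituents would each be partly complete.

The calculation locates a saddle point with a single imaginary frequency of 621i cm-1, and along the path the bonds change in one stage. The bond that breaks is the first thing to look at. The optimised structures have C6-C8 measuring 1.57 Å at the reactant end of the path and C6-C8 measuring 2.06 Å at the transition state. The forecast of 2.12 Å for C6-C8 was 0.06 Å too long, which counts as a hit.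

The charges are IAO charges and the bond orders are of Wiberg's kind, in the IAO basis, at B3LYP-D3(BJ)/def2-SVP. How far have the changing bonds moved at the saddle point? The saddle point carries a bond order of 0.43 for C6-C8 at the transition state and a bond order of 1.32 for C6-C3. The same structure has a bond order of 1.23 for C9-C8 and a bond order of 1.41 for C3-C9. For the bond that breaks, C6-C8 has covered 54% of the way to its product bond order. The blind forecast that the transition state would be central holds: the transition state is central.

The remaining question is the energy of the step. What follows is free energy (low modes after Grimme, 1 atm) at ωB97M-V/def2-TZVP on geometries from B3LYP-D3(BJ)/def2-SVP in the gas phase wherever nothing else is named, with each barrier counted from the minimum at the reactant end of the path. The step as drawn comes with a reaction energy in free energy (low modes after Grimme, 1 atm) between the minima at the two ends of the path at ωB97M-V/def2-TZVP//B3LYP-D3(BJ)/def2-SVP in the gas phase that comes to -6.9 kcal/mol. Going from the gas phase to the SMD (solvation model based on density) continuum model of acetonitrile at B3LYP-D3(BJ)/def2-SVP, in electronic energy, moves the barrier, counted from the reactant at its lowest located minimum, by 0.8 kcal/mol, which counts as about the same. Going from the gas phase to the SMD (solvation model based on density) continuum model of toluene at B3LYP-D3(BJ)/def2-SVP, in electronic energy, moves the barrier, counted from the reactant at its lowest located minimum, by 0.6 kcal/mol, which counts as about the same. For the height itself, keeping the structures of the saddle point and of the minima on both sides as B3LYP-D3(BJ)/def2-SVP gave them, the barrier in free energy (low modes after Grimme, 1 atm) above the minimum at the reactant end of the path in the gas phase is 17.6 kcal/mol at B3LYP-D3(BJ)/def2-SVP, 19.8 kcal/mol at PBE0-D3(BJ)/def2-SVP, 21.9 kcal/mol at ωB97X-D/6-311+G(d,p), 21.2 kcal/mol at ωB97X-D/def2-TZVP and 21.5 kcal/mol at ωB97M-V/def2-TZVP. The blind forecast of 24.0 kcal/mol for the barrier in free energy (low modes after Grimme, 1 atm) above the minimum at the reactant end of the path at ωB97M-V/def2-TZVP//B3LYP-D3(BJ)/def2-SVP in the gas phase was 2.5 kcal/mol too high.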